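`Fc1ccccc1[C:7]#[N+:5][S-:4].C[C:3]#[C:2]CO>>C[c:3]1[s:4][n:5][c:7](-c2ccccc2F)[c:2]1CO`

`Fc1ccccc1[C:7]#[N+:5][S-:4].CO[C:2]#[C:3]C>>CO[c:2]1[c:7](-c2ccccc2F)[n:5][s:4][c:3]1C`

The two reactions drawn here belong to one class: read from left to right, each is a 1,3-dipolar cycloaddition of a nitrile sulfide to an alkyne.

Same in both: the nitrile sulfide and the way it adds. Its chain runs C7, N5, S4, with a triple bond C7-N5, a formal plus on N5 and a formal minus on S4. C7 carries a phenyl ring, and that ring has a fluorine on the position next to the carbon bonded to C7. The alkyne partner has a triple bond C2-C3, with a methyl group on C3 in both reactions. Two bonds form, the same pair in the hydroxymethyl member and the methoxy member: C7-C2 and S4-C3. Neither reaction breaks a bond outright. C7-N5 and C2-C3, both drawn triple on the left, end up as bonds of a ring on the right.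

The one change is the group on C2. The hydroxymethyl member has a hydroxymethyl group there, bonded through its methylene carbon, which carries the hydroxyl. The methoxy member has a methoxy group there, bonded through its oxygen. Either way the group sits directly on a reacting atom, one that gains a bond.

Each product is a five-membered isothiazole ring. The ring runs S4, N5, C7, C2, C3. Every substituent stays on the atom that carried it.

No structure is optimised anew in the solvent model: the geometries are the gas-phase ones; electronic energy and the level B3LYP-D3(BJ)/def2-SVP hold for every barrier here; for either member a barrier is the height above the separated molecules; two barriers that lie 1.0 kcal/mol or less apart count as too close to call.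

In the gas phase, the hydroxymethyl member has a barrier of 8.2 kcal/mol and the methoxy member one of 9.6 kcal/mol: the two lie 1.4 kcal/mol apart, and the hydroxymethyl member has the lower barrier.

The hydroxymethyl member comes to a barrier of 10.4 kcal/mol in a conductor-like polarizable continuum model of acetonitrile, the methoxy member to one of 12.5 kcal/mol: the two lie 2.1 kcal/mol apart, and the hydroxymethyl member has the lower barrier.

The barriers move by +2.2 kcal/mol for the hydroxymethyl member and by +2.9 kcal/mol for the methoxy member between the gas phase and the conductor-like model of acetonitrile; the gap, the methoxy member's barrier less the hydroxymethyl member's, goes from +1.4 kcal/mol to +2.1 kcal/mol: a move of 0.7 kcal/mol.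

Across 312 counted pairs of 247 reactions in this class, by size, the median move is 2.4 kcal/mol for a barrier and 0.2 kcal/mol for a gap, and eight gaps of ten move by 0.6 kcal/mol or less; where the gap is called in the gas phase, in 99 pairs, the order holds in the conductor-like model of acetonitrile in 75, turns in none and is too close to call in 24; this pair is among those counted.

As for a further pair of this class, what the gap is in the gas phase serves as the estimate in the conductor-like model of acetonitrile, and 0.6 kcal/mol is what eight of ten keep within; a single barrier is another matter: its median move, 2.4 kcal/mol, is at least twice the gap's, 0.2 kcal/mol; the 0.6 kcal/mol comes from the spread of the gaps' moves and holds nothing of the error of the continuum model.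

This pair's own move of the gap, 0.7 kcal/mol, lies beyond the 0.6 kcal/mol of eight in ten; the hydroxymethyl member has the lower barrier in the gas phase and in the conductor-like model of acetonitrile alike: the order holds.

How often such an estimate holds was counted on some computed cases of the class; for further cases it may hold less often.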